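Read the groups off the drawing: a carbonyl group with two hydrogens on its carbon, and an amine nitrogen that carries a methyl group, one hydrogen and an imine carbon: `[O:8]=[CH2:5].[H]/N=C\[NH:1][CH3:6]>>[OH:8][CH3:5].[H]/N=C\[N:1]=[CH2:6]`. The steps classed with this one are steps that start from two molecules, taken from a public data set and computed anew; they share one pattern of bonds with it: a carbon-hydrogen bond forms, a hydrogen-oxygen bond forms, a carbon-hydrogen bond breaks, a hydrogen-nitrogen bond breaks, a carbon-nitrogen single bond becomes a double bond and a carbon-oxygen double bond becomes a single bond. The class takes in which changing bonds share an atom and leaves out all else in a structure; in size the members go up to 9 non-hydrogen atoms.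

What are these two molecules? One is formaldehyde: C5 carries two hydrogens and a double bond to O8, and O8 carries nothing else. The other is a formamidine: N1 bears H1, the methyl carbon C6 and a carbon that is double-bonded to a terminal imine nitrogen. C6 bears H6 and two other hydrogens. Which bonds have to change? Two hydrogens change partners. The H6-C6 bond breaks and the C5-H6 bond forms; the H1-N1 bond breaks and the O8-H1 bond forms. C5-O8 drops to a single bond, and C6-N1 rises to a double bond. Where is there a ring? At the saddle point, where the reacting atoms C5, H6, C6, N1, H1 and O8 form a ring of six atoms. New in the products are a hydroxyl group at O8 of methanol, a third hydrogen on C5, and a methylene end at C6, double-bonded to N1, which now bears no hydrogen.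

Barriers from the separated molecules, in electronic energy, in the gas phase, on geometries optimised at B3LYP-D3(BJ)/def2-SVP. Between M06-2X/def2-TZVP and ωB97M-V/def2-TZVP this step's barrier moves by +1.4 kcal/mol: from 38.6 kcal/mol to 40.0 kcal/mol. The 47 steps of its class computed alike show +1.3 kcal/mol in the median for that change, eight of ten between +0.7 kcal/mol and +2.2 kcal/mol: this step lies inside that span. For a next step of this class computed alike, add the class's median to its barrier at M06-2X/def2-TZVP and allow 0.9 kcal/mol either way for the barrier at ωB97M-V/def2-TZVP: eight of ten or more of the counted steps lay inside. This step's own barriers, 38.6 kcal/mol at M06-2X/def2-TZVP and 40.0 kcal/mol at ωB97M-V/def2-TZVP, differ by 1.4 kcal/mol; adding the median gives 39.9 kcal/mol and leaves 0.1 kcal/mol: within the allowance. This step is one of the 47 steps counted.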